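`[H]/[C-:3]=[N+:8]1/NC[CH2:9]1`

Two bonds change as drawn: C9-C3 forms and C9-N8 breaks. The reactant, `[H]/[C-:3]=[N+:8]1/NC[CH2:9]1`, is a four-membered ring holding two nitrogens and two methylene groups. One of those nitrogens, N8, carries a formal positive charge and a double bond to a carbon outside the ring, C3, which bears one hydrogen and a formal negative charge. C9 is the ring methylene attached to N8. In the product, `C1N[N:8]=[CH:3][CH2:9]1`, C9 is bonded to C3, and C3 has become a ring member, so the ring now has five atoms and the formal charges are gone. The double bond between C3 and N8 is drawn on both sides.

The three reacting atoms C3, N8 and C9 make a three-membered ring at the saddle point, with the methylene group held between the nitrogen of the old bond and the carbon of the new one. How long are these two contacts there? The calculation gives lengths of 2.01 Å for C9-C3 and 1.80 Å for C9-N8 at the transition state.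

Lengths alone do not tell how much bonding each contact holds. For what follows, by bond order is meant the Wiberg bond order in the IAO basis, by charge the IAO charge, at B3LYP-D3(BJ)/def2-SVP on the data set's geometries. The calculation gives a C9-C3 bond order of 0.39 at the transition state and a C9-N8 bond order of 0.60. On how far each has come: C9-C3 has made 12% of its change in bond order, and C9-N8 has made 33% of its change in bond order. What of the link that stays drawn as a double bond? The calculation gives a C3-N8 bond order of 1.48.

Which side does the saddle point look like? By the calculation, on average the two forming and breaking bonds stand at 23% of their change in bond order, and the transition state is early.

Does the carbon drawn with a negative charge still hold charge at this geometry? The calculation puts -0.24 e on C3 at the transition state, beside -0.17 e on C9 and -0.11 e on N8.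

Now the energies, and a word on how they are counted: barriers are counted from the reactant as the data set optimised it on its own; unless something else is named they are given in electronic energy, in the gas phase, at B3LYP-D3/TZVP. The energies are the RGD1 data set's own, at B3LYP-D3/TZVP; the set assigned the saddle point to this reaction with a trained classifier and reports no path followed from it at a DFT level; bond orders and charges are ours, at B3LYP-D3(BJ)/def2-SVP on the data set's geometries. How high is the climb for moving a methylene group from nitrogen to the neighbouring carbon? The calculation gives a 48.2 kcal/mol barrier in electronic energy at B3LYP-D3/TZVP in the gas phase (above the reactant as the data set optimised it on its own). How do the charged four-membered ring and the neutral five-membered ring compare? The calculation gives a reaction energy of -63.7 kcal/mol in electronic energy at B3LYP-D3/TZVP in the gas phase (between the molecules of the two sides, each as the data set optimised it on its own). And the way back, from the five-membered ring? For that direction the calculation gives a reverse barrier of 111.9 kcal/mol in electronic energy at B3LYP-D3/TZVP in the gas phase (above the product as the data set optimised it on its own).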